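`F[C:6]([CH:2]=[CH2:1])=[CH2:7].N#CCOC(=O)[CH:9]=[CH2:3]>>N#CCOC(=O)[C@@H:9]1[CH2:1][CH:2]=[C:6](F)[CH2:7][CH2:3]1`

`C[C:6]([CH:2]=[CH2:1])=[CH2:7].N#CCOC(=O)[CH:9]=[CH2:3]>>C[C:6]1=[CH:2][CH2:1][C@H:9](C(=O)OCC#N)[CH2:3][CH2:7]1`

Read from left to right, both reactions drawn here are of one class: each is a Diels-Alder reaction.

The single change between the two reactions stands on C6: the fluoro member has a fluorine atom there, the methyl member a methyl group. In each member that carbon belongs to a diene, a chain of four carbons, C1, C2, C6 and C7, with the double bonds C1-C2 and C6-C7 joined through the single bond C2-C6. The partner is the same molecule in both members: cyanomethyl acrylate, whose double bond C9-C3 carries an ester group on C9, and the ester oxygen bears a methylene linked to a cyano group. Two new bonds form, C1-C9 and C7-C3, and they close the ring. C1-C2, C6-C7 and C9-C3 each drop to a single bond, and C2-C6 rises to a double bond. The changed group stands on an atom that forms neither new bond: C6 is an inner carbon of the diene, directly next to C7, one of the two ends of the diene. Each product is a cyclohexene, a ring of six carbons in the order C1, C2, C6, C7, C3, C9. Its double bond is C2-C6, the fluorine atom or the methyl group stands on C6, and the ester group stands on C9.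

Which barrier is the lower is said only for gaps over 1.0 kcal/mol; all barriers here are electronic energies from one level, B3LYP-D3(BJ)/def2-SVP; either member's barrier starts from the separated molecules; one set of geometries, from the gas phase, serves both media.

In the gas phase the barrier is 7.8 kcal/mol for the fluoro member and 5.9 kcal/mol for the methyl member; the gap is 1.9 kcal/mol, and the lower barrier is the methyl member's.

In a conductor-like polarizable continuum model of toluene, the fluoro member has a barrier of 8.1 kcal/mol and the methyl member one of 6.7 kcal/mol; the methyl member's is the lower by 1.4 kcal/mol.

With the change of medium the fluoro member's barrier moves by +0.3 kcal/mol and the methyl member's by +0.8 kcal/mol: the gap (the methyl member's barrier less the fluoro member's) goes from -1.9 kcal/mol to -1.4 kcal/mol and so moves by 0.5 kcal/mol.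

Taking the counted pairs of the class together, 3,493 pairs of 3,736 reactions, the same change of medium moves a barrier by 0.4 kcal/mol in the median and a pair's gap by 0.2 kcal/mol, sizes without sign; eight of ten gaps move by 0.5 kcal/mol or less; 2,041 of the pairs have a gap that is called in the gas phase: in the conductor-like model of toluene the order is kept in 1,891 of these, turned round in none and too close to call in 150; this pair is among those counted.

With a further pair of the class in view, the gap in the conductor-like model of toluene is usually found within 0.5 kcal/mol of the gap in the gas phase; a barrier by itself moves by 0.4 kcal/mol in the median, at least twice as far as a gap (0.2 kcal/mol); these numbers are on the change of medium alone, not on how true the continuum model is.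

The gap of this pair moves by 0.5 kcal/mol, which lies within the 0.5 kcal/mol of eight in ten; and the order stands: the lower barrier is the methyl member's in the gas phase and in the conductor-like model of toluene.

How often such an estimate holds was counted on some computed cases of the class; for further cases it may hold less often.

The gas-phase barriers are better taken from ωB97M-V/def2-TZVP, which on the same geometries gives 15.2 kcal/mol for the fluoro member and 13.6 kcal/mol for the methyl member.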